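In `C[NH:2][C@@H:4](C)C#N>>C[NH2+:2][C-:4](C)C#N`, a methyl group and a hydrogen sit on the amine nitrogen N2, while a methyl group, a cyano group and the hydrogen H4 sit on the neighbouring carbon C4. A class here gathers steps in which the same bonds change; in this step a hydrogen-nitrogen bond forms and a carbon-hydrogen bond breaks; its fellow members are steps that start from one molecule, from two public data sets, recomputed here. The class takes in which changing bonds share an atom and leaves out all else in a structure; in size the members go up to 9 non-hydrogen atoms. The reactant is a neutral secondary amine, and its nitrogen N2 is bonded directly to C4. In this molecule C4 is a stereocentre: its four substituents, N2, the methyl group, the cyano group and H4, all differ, and the drawing marks its configuration. The migrating atom is H4, which starts on C4 and ends on N2, so the hydrogen passes between two directly bonded atoms. C4-H4 breaks and N2-H4 forms in the same step. In the product, N2 bears two hydrogens, including the former H4, and a positive formal charge, while C4 bears three substituents and a negative formal charge, with no stereo mark. These two formal charges stand on adjacent atoms and cancel, leaving the product a neutral molecule overall. The geometries come from B3LYP-D3(BJ)/def2-SVP; the barriers, electronic energies in the gas phase, count from the minimum at the reactant end of the path. This step's barrier reads 69.5 kcal/mol at B3LYP/def2-SVP and 69.4 kcal/mol at B3LYP-D3(BJ)/def2-SVP, a move by -0.1 kcal/mol. Among the 223 steps of its class computed alike the median move is -0.2 kcal/mol; between -0.6 kcal/mol and +0.2 kcal/mol lie eight of ten: this step lies inside that span. A small median move, -0.2 kcal/mol: the allowance is what to mind; the barrier at B3LYP-D3(BJ)/def2-SVP of a next step computed alike is estimated by its barrier at B3LYP/def2-SVP with the class's median added, give or take 0.4 kcal/mol: eight of ten or more of the counted steps lay inside. On this step itself the barrier at B3LYP/def2-SVP lies 0.1 kcal/mol from the one at B3LYP-D3(BJ)/def2-SVP; the median added brings it to 69.3 kcal/mol, 0.1 kcal/mol away: within the allowance. This step belongs to the 223 steps counted.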